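The bonds to be made and broken stand in the drawing: `C[C:5](C)=[S+:2][O-:3].C[C:1]#[C:9]C1CCC1>>C[C:5]1(C)[S:2][O:3][C:1](C)=[C:9]1C1CCC1`. As drawn, from left to right, this step is a 1,3-dipolar cycloaddition of a sulfine (a thiocarbonyl oxide) to an alkyne. Two bonds have to be made, C5-C9 and O3-C1, and the drawing shows none broken outright. In the sulfine `C[C:5](C)=[S+:2][O-:3]`, C5 carries two methyl groups and a double bond to S2; S2 bears the formal positive charge, and O3, attached to S2, bears the formal negative one. In the alkyne `C[C:1]#[C:9]C1CCC1`, a triple bond joins C1, which carries a methyl group, to C9, which carries a cyclobutyl group. The oxygen end of the sulfine meets the methyl-bearing alkyne carbon, and its carbon end meets the cyclobutyl-bearing one. C5-S2 drops to a single bond, and C1-C9 becomes a double bond. The product `C[C:1]1=[C:9](C2CCC2)[C:5](C)(C)[S:2][O:3]1` carries no formal charges, and its five-membered ring is made up of C5, S2, O3, C1 and C9. S2 there has two single bonds, one to C5 and one to O3. Nothing was optimised in a solvent model: the gas-phase geometries are kept, and the energy in such a model is computed on them as they are; each barrier stands above the separated molecules; the level is B3LYP-D3(BJ)/def2-SVP throughout, and the kind of energy is electronic. From the gas phase to a conductor-like polarizable continuum model of acetonitrile this step's barrier goes from 14.9 kcal/mol to 18.3 kcal/mol; the shift with the change of medium is +3.4 kcal/mol. With 695 steps of this class counted, the shifts centre on a median of +3.1 kcal/mol, with eight of ten inside +1.5 kcal/mol to +4.2 kcal/mol; this step is one of the counted; it lies within that span. If a further step of this class is in question, add 3.1 kcal/mol to the value in the gas phase, and the result estimates that step's barrier in the conductor-like model of acetonitrile, plus or minus 1.6 kcal/mol (so far does the span reach from its median); such a margin leaves the continuum model's own error aside; the margin of this class is larger than half of its median shift (1.6 kcal/mol against 3.1 kcal/mol): in eight of ten counted steps the barrier shifts the same way, by +1.5 kcal/mol at one end and +4.2 kcal/mol at the other. Carried out on this step, the rule gives 14.9 kcal/mol plus 3.1 kcal/mol, that is 18.0 kcal/mol; in the conductor-like model of acetonitrile the calculation finds 18.3 kcal/mol, and that leaves 0.3 kcal/mol, inside the margin; with nothing added the gap would be 3.4 kcal/mol. A basis as small as def2-SVP describes oxidised sulfur poorly. This step's gas-phase barrier is better taken from ωB97M-V/def2-TZVP, which on the same geometries gives 24.5 kcal/mol.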